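`CC(=O)[CH:1]=[N+:4]=[N-:9].C[C:8]([N+](=O)[O-])=[CH2:6]`

Take the labels C1, C6, N9 and C8 and ask which bonds have to be made in this step: `CC(=O)[CH:1]=[N+:4]=[N-:9].C[C:8]([N+](=O)[O-])=[CH2:6]>>CC(=O)[C@@H:1]1[N:4]=[N:9][C@@:8](C)([N+](=O)[O-])[CH2:6]1`. The step drawn here, read from left to right, is a 1,3-dipolar cycloaddition of a diazo compound to an alkene.

What are you looking at on the left? The first molecule is the diazo compound: C1 carries one hydrogen and an acetyl group, and it is doubly bonded to N4, which is doubly bonded to the terminal N9; N4 has the formal positive charge, N9 the formal negative one. The second molecule is the alkene: C8 carries a methyl group and a nitro group, and its double bond runs to C6, a methylene end. And on the right? You see one molecule, a ring of five atoms, with C1, N4, N9, C8 and C6 in that sequence round it. Which bonds are new? There are two: C1-C6 joins the carbon of the diazo compound to the methylene end, and N9-C8 joins the terminal nitrogen to the substituted alkene carbon. Which are gone? No bond breaks outright; C1-N4 drops to a single bond and C6-C8 drops to a single bond. N4 and N9 carry no formal charge in the ring, and the drawing fixes a configuration at C1 and at C8.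

By reaction energy is meant the difference between the separate, relaxed molecules of the two sides; the two levels differ in how the energy is computed, not in the structures: the geometries are those of B3LYP-D3(BJ)/def2-SVP; all energies are electronic energies in the gas phase. For this step the calculation gives a reaction energy of -26.8 kcal/mol at M06-2X/def2-TZVP and of -31.3 kcal/mol at ωB97M-V/def2-TZVP; the shift is -4.5 kcal/mol. In this class, with 719 steps counted, the same change of level shifts the reaction energy by -4.3 kcal/mol in the median, by -4.9 kcal/mol to -3.6 kcal/mol in eight of ten; this step is among those counted and lies inside that span. Given a further step of the class, the reaction energy at ωB97M-V/def2-TZVP is estimated as the one at M06-2X/def2-TZVP less 4.3 kcal/mol, usually to within 0.7 kcal/mol (how far that span reaches from its median); the margin is on the shift between the two levels alone, not on how accurate either level is. For this step the rule yields -26.8 kcal/mol less 4.3 kcal/mol, that is -31.1 kcal/mol, against -31.3 kcal/mol at ωB97M-V/def2-TZVP, 0.2 kcal/mol away, inside the margin.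

How often such an estimate holds was counted on some computed cases of the class; for further cases it may hold less often.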